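`CC(=O)[N-:7][N+:2](C)=[CH2:9].COC(=O)O[CH:4]=[CH2:8]`

Two bonds have to be made in this step, C9-C8 and N7-C4, and none has to be broken. The reaction is `CC(=O)[N-:7][N+:2](C)=[CH2:9].COC(=O)O[CH:4]=[CH2:8]>>COC(=O)O[C@H:4]1[N:7](C(C)=O)[N:2](C)[CH2:9][CH2:8]1`. In `CC(=O)[N-:7][N+:2](C)=[CH2:9]` the methylene carbon C9 is drawn with a double bond to the positively charged N2, which also bears a methyl group, and N2 is joined to the negatively charged N7, which carries the acetyl group. In `COC(=O)O[CH:4]=[CH2:8]` the terminal carbon C8 is drawn with a double bond to C4, and C4 bears the oxygen of the methyl carbonate group. C9, N2 and N7 form a chain of three atoms; C8 and C4 supply two. Joining the ends of the chain to the two alkene carbons therefore closes a five-membered ring, seen in the product `COC(=O)O[C@H:4]1[N:7](C(C)=O)[N:2](C)[CH2:9][CH2:8]1`. As the ring closes, C9-N2 drops to a single bond, and C8-C4 drops to a single bond as well. N2 and N7 are both drawn without charge in the product, and C4 becomes a stereocentre that carries the carbonate oxygen next to the acylated N7. The saddle point located for this addition has the exo shape.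

The saddle point and the minima on both sides were optimised at B3LYP-D3(BJ)/def2-SVP in the gas phase, and two further levels were then applied as single points on those structures. How high is the barrier of this step, and by how much does that number differ when another level is put in place of the geometry's own? What does the ring closure give back in energy at each level?

For all energies below, the level is B3LYP-D3(BJ)/def2-SVP in the gas phase and the energies are given in electronic energy, unless something else is named; a barrier is counted from the separated molecules. With the first of the two further levels put in place, in electronic energy in the gas phase, the change from B3LYP-D3(BJ)/def2-SVP to M06-2X/6-31G(d)//B3LYP-D3(BJ)/def2-SVP raises the barrier, counted from the separated molecules, by 2.8 kcal/mol. With the second of them, in electronic energy in the gas phase, the change from B3LYP-D3(BJ)/def2-SVP to PBE0-D3(BJ)/def2-TZVP//B3LYP-D3(BJ)/def2-SVP raises the barrier, counted from the separated molecules, by 4.1 kcal/mol.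

The barriers themselves come next, in the same order of levels: keeping the structures of the saddle point and of the minima on both sides as B3LYP-D3(BJ)/def2-SVP gave them, the barrier in electronic energy above the separated molecules in the gas phase is 3.8 kcal/mol at B3LYP-D3(BJ)/def2-SVP, 6.6 kcal/mol at M06-2X/6-31G(d) and 8.0 kcal/mol at PBE0-D3(BJ)/def2-TZVP.

The reaction energies take the same order. The geometry's own level yields a -49.5 kcal/mol reaction energy in electronic energy between the separate, relaxed molecules of the two sides at B3LYP-D3(BJ)/def2-SVP in the gas phase. The first single point returns a -56.1 kcal/mol reaction energy in electronic energy between the separate, relaxed molecules of the two sides at M06-2X/6-31G(d)//B3LYP-D3(BJ)/def2-SVP in the gas phase. The second single point has a -51.0 kcal/mol reaction energy in electronic energy between the separate, relaxed molecules of the two sides at PBE0-D3(BJ)/def2-TZVP//B3LYP-D3(BJ)/def2-SVP in the gas phase.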